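`CCOC(=O)[C:9]1=[C:1](C)[N:4](C)[C:6](=[O:2])[C:3]1=[O:5]>>CCOC(=O)[C:9](/[C:1](C)=[N:4]/C)=[C:3]=[O:5].[C-:6]#[O+:2]`

`C[C:1]1=[C:9](Cl)[C:3](=O)[C:6](=[O:2])[N:4]1C>>C/[C:1]([C:9](Cl)=[C:3]=O)=[N:4]\C.[C-:6]#[O+:2]`

As drawn, from left to right, either reaction is a loss of carbon monoxide from a pyrrole-2,3-dione to an imidoylketene.

Both reactions share one five-membered ring and one set of atom labels, the ring running N4, C1, C9, C3, C6. In each reactant N4 and C1 carry a methyl group apiece, C1 and C9 are joined by a double bond, and C3 and C6 are adjacent carbonyl carbons, with O2 on C6. The ring opens in the same way in the ethoxycarbonyl member and in the chloro member: N4-C6 breaks and C6-C3 breaks, and no new bond forms between atoms that were apart. C6 leaves with O2 as carbon monoxide, and C6-O2 rises to a triple bond. In the remaining chain N4-C1 rises to a double bond, C9-C1 drops to a single bond, and C3-C9 rises to a double bond. The one group that is changed stands on C9: the ethoxycarbonyl member has the ethoxycarbonyl group there, the chloro member a chlorine atom. C9 is an end of neither breaking bond; it is bonded directly to C3, an end of C6-C3. Each member's organic product is an open-chain ketene, with C3 at its ketene carbon and C9 bearing the changed group beside the imine carbon C1.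

Two barriers that lie 1.0 kcal/mol or less apart count as too close to call; one set of geometries, from B3LYP-D3(BJ)/def2-SVP, serves both kinds of energy, and the harmonic frequencies come from there too; either member's barrier starts from the reactant at its lowest located minimum; the level and the medium stay the same throughout: B3LYP-D3(BJ)/def2-SVP, in the gas phase; for the free energies every molecule counts as an ideal gas at 1 atm and 298.15 K.

The barriers in electronic energy are 48.1 kcal/mol for the ethoxycarbonyl member and 51.1 kcal/mol for the chloro member; the ethoxycarbonyl member's is the lower by 3.0 kcal/mol.

The ethoxycarbonyl member comes to a barrier of 43.3 kcal/mol in free energy, the chloro member to one of 45.7 kcal/mol: the two lie 2.4 kcal/mol apart, and the ethoxycarbonyl member has the lower barrier.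

The ethoxycarbonyl member's barrier moves by -4.8 kcal/mol from electronic energy to free energy, the chloro member's by -5.4 kcal/mol; the gap between the two, counted as the chloro member's barrier less the ethoxycarbonyl member's, changes from +3.0 kcal/mol to +2.4 kcal/mol, by 0.6 kcal/mol.

Over 202 counted pairs, made of 139 reactions of this class, a single barrier moves by a median of 4.6 kcal/mol, the gap of a pair by a median of 0.3 kcal/mol, signs left aside; eight of ten gaps keep within 0.8 kcal/mol; the order that is called in electronic energy, in 139 pairs, stands in free energy in 133, is turned round in none and is too close to call in 6; this pair is one of those counted.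

As for a further pair of this class, the gap in electronic energy carries over to free energy as it is, within 0.8 kcal/mol in eight cases of ten; the barriers themselves move at least twice as far: 4.6 kcal/mol in the median against 0.3 kcal/mol; how true the harmonic treatment is lies outside these numbers.

The gap of this pair moves by 0.6 kcal/mol, which lies within the 0.8 kcal/mol of eight in ten; the pair's order holds: the ethoxycarbonyl member has the lower barrier in electronic energy and in free energy.

How often such an estimate holds was counted on some computed cases of the class; for further cases it may hold less often.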